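Let us look at what is drawn: `C=C[N:3]=[N+:9]=[N-:5].FC(F)C[C:4]#[CH:6]>>C=C[n:3]1[n:9][n:5][cH:6][c:4]1CC(F)F`. The vinyl group sits on N3, and N9 stands between N3 and N5, the bare end of the azide chain. On the other partner, C6 is the terminal alkyne carbon and bears its hydrogen, while C4 carries the methylene group that leads on to the carbon with two fluorines. N3-C4 and N5-C6 are the two bonds that form, so the vinyl group and the fluorinated chain end up on neighbouring ring atoms. The product ring has five atoms.

The step drawn here, read from left to right, is a 1,3-dipolar cycloaddition of an azide to an alkyne.

How high a climb lies ahead, and how far down does the path go? The forecaster reasoned that both partners would have to distort considerably to reach the bonding geometry. It thought that the vinyl group would change the barrier only a little. The forecaster expected the fluorines to have a small net effect as well. For the overall energy, the forecaster reasoned that two pi bonds would be traded for two new single bonds. It expected the closing of the ring to release a great deal of energy. The forecaster thought the conjugation lost at the vinyl group would be small.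

Now we fix our ground rules: here the level is ωB97M-V/def2-TZVP//B3LYP-D3(BJ)/def2-SVP in the gas phase, energies are told in electronic energy and a barrier is measured from the separated molecules, save where something else is named. The calculation finds a 20.3 kcal/mol barrier in electronic energy above the separated molecules at ωB97M-V/def2-TZVP//B3LYP-D3(BJ)/def2-SVP in the gas phase. The blind forecast of 27.0 kcal/mol for the barrier in electronic energy above the separated molecules at ωB97M-V/def2-TZVP//B3LYP-D3(BJ)/def2-SVP in the gas phase lies 6.7 kcal/mol over the calculated value.

Now we move the zero of the count. The saddle point stays put, and the new reference gives a 23.9 kcal/mol barrier in electronic energy above the complex of the two partners at ωB97M-V/def2-TZVP//B3LYP-D3(BJ)/def2-SVP in the gas phase. Counted from the complex of the two partners the barrier in electronic energy at B3LYP-D3(BJ)/def2-SVP in the gas phase is 4.7 kcal/mol higher than counted from the separated molecules. The depth of the complex is no sharp number here: in a double-zeta basis close partners borrow each other's basis functions, and that lowers both the complex and the transition state by a few kcal/mol against the separated molecules.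

Next we keep every geometry frozen and change only the method. With the saddle point and the minima on both sides kept as optimised at B3LYP-D3(BJ)/def2-SVP, the barrier in electronic energy above the separated molecules in the gas phase comes to 14.0 kcal/mol at B3LYP-D3(BJ)/def2-SVP, 16.9 kcal/mol at PBE0-D3(BJ)/def2-TZVP, 18.2 kcal/mol at ωB97X-D/def2-SVP and 20.3 kcal/mol at ωB97M-V/def2-TZVP. Set against the method that made the geometries, from B3LYP-D3(BJ)/def2-SVP to PBE0-D3(BJ)/def2-TZVP//B3LYP-D3(BJ)/def2-SVP the barrier, counted from the separated molecules, rises by 2.9 kcal/mol; both barriers are in electronic energy in the gas phase. A second comparison from the same start: from B3LYP-D3(BJ)/def2-SVP to ωB97X-D/def2-SVP//B3LYP-D3(BJ)/def2-SVP the barrier, counted from the separated molecules, rises by 4.2 kcal/mol; both barriers are in electronic energy in the gas phase.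

Last comes the surrounding medium, in four treatments. Going from the gas phase to a conductor-like polarizable continuum model of acetonitrile at B3LYP-D3(BJ)/def2-SVP, in electronic energy, raises the barrier, counted from the separated molecules, by 1.4 kcal/mol. Then, going from the gas phase to the SMD (solvation model based on density) continuum model of acetonitrile at B3LYP-D3(BJ)/def2-SVP, in electronic energy, moves the barrier, counted from the separated molecules, by 0.3 kcal/mol: the two values count as about the same. Next, going from the gas phase to a conductor-like polarizable continuum model of toluene at B3LYP-D3(BJ)/def2-SVP, in electronic energy, moves the barrier, counted from the separated molecules, by 0.9 kcal/mol: the two values count as about the same. Finally, going from the gas phase to the SMD (solvation model based on density) continuum model of toluene at B3LYP-D3(BJ)/def2-SVP, in electronic energy, moves the barrier, counted from the separated molecules, by 0.3 kcal/mol: the two values count as about the same.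

Where does the step lead? The path ends with a -67.0 kcal/mol reaction energy in electronic energy between the minima at the two ends of the path at ωB97M-V/def2-TZVP//B3LYP-D3(BJ)/def2-SVP in the gas phase. We also have a -66.4 kcal/mol reaction energy in electronic energy between the minima at the two ends of the path at B3LYP-D3(BJ)/def2-SVP in the gas phase. The account closes with a -71.8 kcal/mol reaction energy in electronic energy between the separate, relaxed molecules of the two sides at ωB97M-V/def2-TZVP//B3LYP-D3(BJ)/def2-SVP in the gas phase. The blind forecast of -63.0 kcal/mol for the reaction energy in electronic energy between the separate, relaxed molecules of the two sides at ωB97M-V/def2-TZVP//B3LYP-D3(BJ)/def2-SVP in the gas phase lies 8.8 kcal/mol over the calculated value.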